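Today we begin with two structures on the board: `CO[C:7]1=[CH:5][CH2:8][O:4][C:3](=O)[CH2:6]1`, the methoxy member, and `O=[C:3]1[CH2:6][C:7](c2c(F)c(F)c(F)c(F)c2F)=[CH:5][CH2:8][O:4]1`, the pentafluorophenyl member. What do you see in both of them? You see a six-membered ring of five carbons and one oxygen, with a carbonyl group and a carbon-carbon double bond. Let us walk round it. The ring oxygen, O4, is bonded to C3, the carbonyl carbon. Going on from C3 you meet C6, then C7, then C5, then C8, and C8 is bonded back to O4. The double bond joins C7 and C5.

What happens to such a ring? Look at the reaction of the hydrogen member, with its reacting atoms labelled: `O=[C:3]1[CH2:6][CH:7]=[CH:5][CH2:8][O:4]1>>O=[C:3]=[O:4].[CH2:6]=[CH:7][CH:5]=[CH2:8]`. Two bonds break, C6-C3 and C8-O4, and the ring comes apart into carbon dioxide, `O=[C:3]=[O:4]`, and a diene, `[CH2:6]=[CH:7][CH:5]=[CH2:8]`. O4-C3 rises to a double bond. C6-C7 and C5-C8 each rise to a double bond, and C7-C5 drops to a single bond. All six members of this series share that change of bonds, on the same six ring atoms.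

What differs, then? Only the group on C7. You have met two of the groups already, and the others are easy to place. The hydrogen member, `O=[C:3]1[CH2:6][CH:7]=[CH:5][CH2:8][O:4]1`, has hydrogen there. Three members join C7 to a carbon of a benzene ring: the 4-methylphenyl member, `Cc1ccc([C:7]2=[CH:5][CH2:8][O:4][C:3](=O)[CH2:6]2)cc1`, the 4-methoxyphenyl member, `COc1ccc([C:7]2=[CH:5][CH2:8][O:4][C:3](=O)[CH2:6]2)cc1`, and the pentafluorophenyl member from the board. Those first two differ in what stands on the ring carbon opposite the one bonded to C7, a methyl group or a methoxy group. In the pentafluorophenyl group, all five remaining ring carbons carry fluorine. The methoxy member joins C7 to oxygen, and the trimethylsilyl member, `C[Si](C)(C)[C:7]1=[CH:5][CH2:8][O:4][C:3](=O)[CH2:6]1`, joins it to silicon. So you can sort the six by the atom bonded to C7: hydrogen, carbon, oxygen or silicon.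

Where does that atom stand relative to the bonds that break? C7 is bonded directly to C6, and C6-C3 breaks. From C7 to C8 you pass through C5, and C8-O4 breaks.

Two questions are now open. How high is the climb in each member? And what changes from member to member along with it?

What follows is electronic energy at ωB97M-V/def2-TZVP on geometries from B3LYP-D3(BJ)/def2-SVP in the gas phase wherever nothing else is named, with each barrier counted from the reactant at its lowest located minimum.

Take the climb to begin with. The calculation places the six members in rising order of the barrier in electronic energy above the reactant at its lowest located minimum at ωB97M-V/def2-TZVP//B3LYP-D3(BJ)/def2-SVP in the gas phase: the methoxy member, 37.7 kcal/mol; the 4-methoxyphenyl member, 41.0 kcal/mol; the 4-methylphenyl member, 43.6 kcal/mol; the trimethylsilyl member, 45.3 kcal/mol, and the hydrogen member, 45.4 kcal/mol, about the same; the pentafluorophenyl member, 46.7 kcal/mol. Between them stands a range of 9.0 kcal/mol between the lowest and the highest value of the barrier in electronic energy above the reactant at its lowest located minimum at ωB97M-V/def2-TZVP//B3LYP-D3(BJ)/def2-SVP in the gas phase in the series.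

Now for the energy of the whole change, from the ring to the two separate molecules. Where does each member stand on that count? In rising order of the reaction energy in electronic energy between the separate, relaxed molecules of the two sides at ωB97M-V/def2-TZVP//B3LYP-D3(BJ)/def2-SVP in the gas phase: the hydrogen member, 1.0 kcal/mol, and the pentafluorophenyl member, 1.5 kcal/mol, and the methoxy member, 1.8 kcal/mol, about the same; the 4-methoxyphenyl member, 3.1 kcal/mol, and the 4-methylphenyl member, 3.1 kcal/mol, and the trimethylsilyl member, 3.8 kcal/mol, about the same. Does the reaction energy go along with the barrier here?

Among the six members, in five of the eight pairs that differ in both, the lower barrier in electronic energy above the reactant at its lowest located minimum at ωB97M-V/def2-TZVP//B3LYP-D3(BJ)/def2-SVP in the gas phase goes with the higher reaction energy between the separate, relaxed molecules of the two sides, in the other three with the lower: the two do not go one way together; in six further pairs the barrier differs though the reaction energy does not.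

Now go to the transition state. By bond order is meant the Wiberg bond order in the IAO basis, at B3LYP-D3(BJ)/def2-SVP. The transition state is central in all six members. What do the two breaking bonds look like there, one member at a time?

Take hydrogen on C7 to begin with: the calculation finds C6-C3 at 1.79 Å and C8-O4 at 2.16 Å at the transition state of the hydrogen member. In terms of bond order, C6-C3 stands at 38% of its change in bond order, and C8-O4 stands at 69% of its change in bond order. Which of the two has come further? At the transition state of the hydrogen member, C8-O4 is further along than C6-C3.

Put a benzene ring with its methyl group on C7, and the optimised structure has C6-C3 at 1.73 Å and C8-O4 at 2.23 Å at the transition state of the 4-methylphenyl member. Ask the same question here: C8-O4 is further along than C6-C3 at the transition state of the 4-methylphenyl member.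

What about oxygen bonded directly to C7? Here you find C6-C3 at 1.68 Å and C8-O4 at 2.19 Å at the transition state of the methoxy member. On the bond orders, C6-C3 stands at 24% of its change in bond order, and C8-O4 stands at 70% of its change in bond order.

Go back to the second structure on the board, with its five fluorines. Its saddle point has C6-C3 at 1.77 Å and C8-O4 at 2.20 Å at the transition state of the pentafluorophenyl member, and C8-O4 is further along than C6-C3 at the transition state of the pentafluorophenyl member.

Silicon on C7 comes with C6-C3 at 1.75 Å and C8-O4 at 2.22 Å at the transition state of the trimethylsilyl member, and again C8-O4 is further along than C6-C3 at the transition state of the trimethylsilyl member.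

One member remains, the benzene ring with its methoxy group. The computed structure has C6-C3 at 1.69 Å and C8-O4 at 2.24 Å at the transition state of the 4-methoxyphenyl member. Its bond orders read the same way as before: C6-C3 stands at 27% of its change in bond order, and C8-O4 stands at 72% of its change in bond order.

You now have all six values of each distance in front of you. Does the C6-C3 distance at the transition state go along with the barrier?

Among the six members, in every pair that differs in both, the lower barrier in electronic energy above the reactant at its lowest located minimum at ωB97M-V/def2-TZVP//B3LYP-D3(BJ)/def2-SVP in the gas phase goes with the shorter C6-C3 distance at the transition state; in four further pairs the barrier differs though that distance does not.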